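Across the arrow of `O=[c:1]1[o:7][n:2][c:8](-[c:9]2ccc(C(F)(F)F)o2)[o:6]1>>O=[C:1]=[O:7].FC(F)(F)c1cc[c:9]([N:2]=[C:8]=[O:6])o1`, C9-N2 has to be made, and C9-C8, N2-O7 and C1-O6 have to be broken. The step drawn here, read from left to right, is a loss of carbon dioxide from a dioxazolone to an isocyanate (the Lossen type). The reactant `O=[c:1]1[o:7][n:2][c:8](-[c:9]2ccc(C(F)(F)F)o2)[o:6]1` is one molecule built from two five-membered rings, linked through C9-C8. The dioxazolone ring holds C1, O7, N2, C8 and O6 in that sequence, and O6 is bonded back to C1. C1 carries an exocyclic oxygen atom as its carbonyl group and is bonded to both ring oxygens, O6 and O7. N2 is bonded to O7 and C8 and has no further substituent. C8 stands between N2 and O6 and bears the furan ring through C9. The furan ring contains one oxygen atom, and C9 is a carbon next to it. The other carbon next to that oxygen carries the trifluoromethyl group, and the two remaining ring carbons each bear a hydrogen. The furan ring and its trifluoromethyl group stay as drawn on both sides of the arrow. Breaking N2-O7 and C1-O6 divides the dioxazolone ring into two fragments: C1 with O7 and the exocyclic oxygen, and N2 with C8 and O6. The products are `O=[C:1]=[O:7]` and `[O:6]=[C:8]=[N:2][c:9]1ccc(C(F)(F)F)o1`. O7-C1 rises to a double bond, and C1 now bears two doubly bonded oxygens. C9-N2 is the new bond at the furan ring, and C9 bears N2 in place of C8. C8-O6 rises to a double bond, and C8 now carries N2 and O6 alone. Electronic energies in the gas phase, barriers from the reactant at its lowest located minimum; both levels on geometries from B3LYP-D3(BJ)/def2-SVP. Between M06-2X/def2-TZVP and ωB97M-V/def2-TZVP this step's barrier moves by -4.9 kcal/mol: from 48.5 kcal/mol to 43.6 kcal/mol. In its class, 132 steps computed alike, the same change comes to -4.2 kcal/mol in the median and to between -4.8 kcal/mol and -3.6 kcal/mol in eight of ten: this step lies under the lower end of that span. The barrier at M06-2X/def2-TZVP with the class's median added came within 0.6 kcal/mol of the barrier at ωB97M-V/def2-TZVP in eight of ten or more of these steps: allow for as much on a next step of the class. Tried on this step: 44.3 kcal/mol expected, 43.6 kcal/mol found at ωB97M-V/def2-TZVP: off by 0.7 kcal/mol, outside the allowance.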